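Which bonds change in the step `C=[CH:7][C:3](N)(OC)[N:5]=[C:4]=O>>C=[CH:7][C:4](=O)/[N:5]=[C:3](\N)OC`, how is its barrier corrected, and what margin does a further step of its class need? The bonds change in a ring of four atoms at the saddle point: C3 joined to N5, N5 to C4, C4 to C7 and C7 to C3. In this step a carbon-carbon bond forms, a carbon-carbon bond breaks, a carbon-nitrogen single bond becomes a double bond and a carbon-nitrogen double bond becomes a single bond; the steps of its class, steps that start from one molecule, taken from two public data sets and computed anew, all share this pattern of bonds between the same elements. In the steps of one class the same bonds change and the same ones share an atom; the members have at most 10 non-hydrogen atoms. The reactant is an open chain built round C3, a carbon with four single bonds: to C7, to N5, to an amino group and to a methoxy group. C7 is the inner carbon of a vinyl group; it bears one hydrogen and a double bond to a terminal methylene. N5 carries no hydrogen and belongs to an isocyanate group, with a double bond to C4, and C4 has a second double bond, to the oxygen of that group. In the step, C4-C7 forms, C3-C7 breaks, C3-N5 rises to a double bond and C4-N5 drops to a single bond. The product has the vinyl group on C4, now a carbonyl carbon bonded to C7, its oxygen and N5. C3 now bears N5 through a double bond, beside the amino and methoxy groups. Measured from the minimum at the reactant end of the path, the two barriers share one level, B3LYP-D3(BJ)/def2-SVP, which also gave geometries and harmonic frequencies; the gas counts as ideal, 1 atm, 298.15 K; in this class one molecule passes through the saddle point. A Gibbs free energy of activation adds to the electronic barrier the changes in zero-point energy, thermal enthalpy and, times minus the temperature, entropy. For this step the calculation gives 51.0 kcal/mol in electronic energy and 50.2 kcal/mol in free energy: its correction is -0.8 kcal/mol. 139 steps of the class are counted: their median correction is -2.2 kcal/mol, and four of five run from -4.0 kcal/mol to -0.6 kcal/mol; this step's correction lies inside that range. A margin of 1.8 kcal/mol around the electronic barrier less 2.2 kcal/mol took in at least four in five of these steps: keep it for a further step. Here: 48.8 kcal/mol with the median correction, 50.2 kcal/mol by the calculation: 1.4 kcal/mol apart, inside the margin.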